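`C[C:1]1=[C:9](Oc2ccccc2)[O:10][C:4](=[O:3])[C:8]1=[O:7]`

The reactant holds a ring of five atoms: C1, C9, O10, C4 and C8. C1 carries a methyl group, and C9 carries a phenoxy group next to the ring oxygen O10. C4 and C8 each carry a carbonyl oxygen, O3 and O7, and the two carbonyl carbons are bonded to each other. The step in full is `C[C:1]1=[C:9](Oc2ccccc2)[O:10][C:4](=[O:3])[C:8]1=[O:7]>>C[C:1]([C:9](Oc1ccccc1)=[O:10])=[C:8]=[O:7].[C-:4]#[O+:3]`. As drawn, from left to right, this step is a loss of carbon monoxide from a furan-2,3-dione to an alpha-oxoketene. Two bonds must break, O10-C4 and C4-C8, the two that tie C4 to the ring, and C4 leaves with O3 as carbon monoxide. In the remaining chain, O10-C9 rises to a double bond, C8-C1 rises to a double bond and C1-C9 drops to a single bond, while in the departing carbon monoxide C4-O3 rises to a triple bond.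

The saddle point of this step and the minima on both sides were optimised at B3LYP-D3(BJ)/def2-SVP; every other level here is a single point on those geometries. How high is the barrier at that level, how far does the number differ at the other levels, and what does the reaction energy come to at each? Energies are given in electronic energy at B3LYP-D3(BJ)/def2-SVP in the gas phase, unless something else is named, and a barrier is counted from the reactant at its lowest located minimum.

The shifts come first, one level at a time. For a change of basis set alone, in electronic energy in the gas phase, the change from B3LYP-D3(BJ)/def2-SVP to B3LYP-D3(BJ)/6-31G(d)//B3LYP-D3(BJ)/def2-SVP lowers the barrier, counted from the reactant at its lowest located minimum, by 1.5 kcal/mol. For a change of both functional and basis set, in electronic energy in the gas phase, the change from B3LYP-D3(BJ)/def2-SVP to M06-2X/6-311+G(d,p)//B3LYP-D3(BJ)/def2-SVP lowers the barrier, counted from the reactant at its lowest located minimum, by 1.4 kcal/mol. For a change of functional alone, on the same basis set, in electronic energy in the gas phase, the change from B3LYP-D3(BJ)/def2-SVP to PBE0-D3(BJ)/def2-SVP//B3LYP-D3(BJ)/def2-SVP raises the barrier, counted from the reactant at its lowest located minimum, by 6.0 kcal/mol. For the last shift, again in both functional and basis set, in electronic energy in the gas phase, the change from B3LYP-D3(BJ)/def2-SVP to ωB97M-V/def2-TZVP//B3LYP-D3(BJ)/def2-SVP moves the barrier, counted from the reactant at its lowest located minimum, by 0.8 kcal/mol, which counts as about the same.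

As for the heights themselves, taken in the same order of levels, on the geometries optimised at B3LYP-D3(BJ)/def2-SVP, the saddle point's and those of the minima on both sides, the barrier in electronic energy above the reactant at its lowest located minimum in the gas phase comes to 20.6 kcal/mol at B3LYP-D3(BJ)/def2-SVP, 19.1 kcal/mol at B3LYP-D3(BJ)/6-31G(d), 19.2 kcal/mol at M06-2X/6-311+G(d,p), 21.6 kcal/mol at M06-2X/6-31G(d), 26.6 kcal/mol at PBE0-D3(BJ)/def2-SVP and 19.8 kcal/mol at ωB97M-V/def2-TZVP.

Now the energy between the two sides, with the ring compound on the left and the ketene with carbon monoxide on the right. The step has a reaction energy in electronic energy between the separate, relaxed molecules of the two sides at B3LYP-D3(BJ)/def2-SVP in the gas phase that comes to 10.5 kcal/mol. Beside it stands a reaction energy in electronic energy between the separate, relaxed molecules of the two sides at B3LYP-D3(BJ)/6-31G(d)//B3LYP-D3(BJ)/def2-SVP in the gas phase that comes to 10.6 kcal/mol. The next two levels give a reaction energy in electronic energy between the separate, relaxed molecules of the two sides at M06-2X/6-311+G(d,p)//B3LYP-D3(BJ)/def2-SVP in the gas phase that comes to 2.3 kcal/mol and a reaction energy in electronic energy between the separate, relaxed molecules of the two sides at M06-2X/6-31G(d)//B3LYP-D3(BJ)/def2-SVP in the gas phase that comes to 8.4 kcal/mol. The remaining two levels give a reaction energy in electronic energy between the separate, relaxed molecules of the two sides at PBE0-D3(BJ)/def2-SVP//B3LYP-D3(BJ)/def2-SVP in the gas phase that comes to 18.5 kcal/mol and a reaction energy in electronic energy between the separate, relaxed molecules of the two sides at ωB97M-V/def2-TZVP//B3LYP-D3(BJ)/def2-SVP in the gas phase that comes to 3.7 kcal/mol.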